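The ring of six atoms in which the bonds change is assembled from the diene `C1CC1[C:2]([CH:3]=[CH2:1])=[CH2:9]` and the dienophile `C/[CH:6]=[CH:8]/[N+](=O)[O-]`: C1, C3, C2 and C9 come from the diene, C6 and C8 from the dienophile. The cyclopropyl group stands on C2, the methyl group on C6 and the nitro group on C8. The two methylene ends of the diene, C1 and C9, are the atoms that bond to C6 and C8, and there are two ways of pairing them. In the para orientation C1-C8 and C9-C6 form; in the meta orientation C1-C6 and C9-C8 form. Either way C3-C2 rises to a double bond, while C1-C3, C2-C9 and C8-C6 each drop to a single bond. Each orientation comes as an exo and an endo path, the names referring to the nitro group, and all four paths start from the same two molecules. The exo para path ends in `C[C@@H:6]1[CH2:9][C:2](C2CC2)=[CH:3][CH2:1][C@H:8]1[N+](=O)[O-]`, the endo para path in `C[C@H:6]1[CH2:9][C:2](C2CC2)=[CH:3][CH2:1][C@@H:8]1[N+](=O)[O-]`, the exo meta path in `C[C@@H:6]1[CH2:1][CH:3]=[C:2](C2CC2)[CH2:9][C@H:8]1[N+](=O)[O-]` and the endo meta path in `C[C@@H:6]1[CH2:1][CH:3]=[C:2](C2CC2)[CH2:9][C@H:8]1[N+](=O)[O-]`. The exo para and endo para products are drawn as mirror images, but the hand shown is arbitrary: each path gives both enantiomers of its product.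

Three questions stand open. How far apart are the atoms of each new bond at the transition states? How high is each barrier? And which of the two new bonds has come further on the para paths? By bond order is meant the Wiberg bond order in the IAO basis, by charge the IAO charge, at B3LYP-D3(BJ)/def2-SVP.

Take the para orientation. The optimised structures there have C1-C8 at 2.45 Å and C9-C6 at 2.09 Å at the transition state of the exo para path, and C1-C8 at 2.44 Å and C9-C6 at 2.11 Å at the transition state of the endo para path. The meta orientation brings the other pairing of atoms, with C1-C6 at 2.16 Å and C9-C8 at 2.38 Å at the transition state of the exo meta path, and C1-C6 at 2.15 Å and C9-C8 at 2.39 Å at the transition state of the endo meta path.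

Next come the heights of these four saddle points. Unless the sentence names something else, read every energy as electronic energy at ωB97M-V/def2-TZVP on geometries from B3LYP-D3(BJ)/def2-SVP in the gas phase and every barrier as measured from the separated molecules. In the calculation the para orientation has a barrier on the exo para path of 15.9 kcal/mol in electronic energy above the separated molecules at ωB97M-V/def2-TZVP//B3LYP-D3(BJ)/def2-SVP in the gas phase. Its second path comes to a barrier on the endo para path of 15.7 kcal/mol in electronic energy above the separated molecules at ωB97M-V/def2-TZVP//B3LYP-D3(BJ)/def2-SVP in the gas phase. The meta orientation shows a barrier on the exo meta path of 17.2 kcal/mol in electronic energy above the separated molecules at ωB97M-V/def2-TZVP//B3LYP-D3(BJ)/def2-SVP in the gas phase. Its second path has a barrier on the endo meta path of 16.6 kcal/mol in electronic energy above the separated molecules at ωB97M-V/def2-TZVP//B3LYP-D3(BJ)/def2-SVP in the gas phase.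

Now the two para paths side by side: the barrier in electronic energy above the separated molecules at ωB97M-V/def2-TZVP//B3LYP-D3(BJ)/def2-SVP in the gas phase of the endo para path and that of the exo para path lie 0.2 kcal/mol apart, which counts as about the same. The endo para path and the exo para path lie too close to name a winner. Next the exo paths across the two orientations: the barrier in electronic energy above the separated molecules at ωB97M-V/def2-TZVP//B3LYP-D3(BJ)/def2-SVP in the gas phase on the exo meta path, 17.2 kcal/mol, is higher than that on the exo para path, 15.9 kcal/mol. Within the meta orientation, the barrier in electronic energy above the separated molecules at ωB97M-V/def2-TZVP//B3LYP-D3(BJ)/def2-SVP in the gas phase on the exo meta path, 17.2 kcal/mol, and that on the endo meta path, 16.6 kcal/mol, are about the same. Among the endo paths, the barrier in electronic energy above the separated molecules at ωB97M-V/def2-TZVP//B3LYP-D3(BJ)/def2-SVP in the gas phase on the endo meta path, 16.6 kcal/mol, and that on the endo para path, 15.7 kcal/mol, are about the same. For the remaining contrast, going from the exo meta path to the endo para path lowers the barrier in electronic energy above the separated molecules at ωB97M-V/def2-TZVP//B3LYP-D3(BJ)/def2-SVP in the gas phase by 1.5 kcal/mol, from 17.2 kcal/mol to 15.7 kcal/mol. The series as a whole spans a range of 1.5 kcal/mol between the lowest and the highest value of the barrier in electronic energy above the separated molecules at ωB97M-V/def2-TZVP//B3LYP-D3(BJ)/def2-SVP in the gas phase in the series.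

How far have the bonds come at these saddle points? The transition state is early in all four paths. Within the para orientation, at the transition state of the exo para path, C1-C8 is less advanced than C9-C6, and C9-C6 is further along than C1-C8 at the transition state of the endo para path. Within the meta orientation, C1-C6 at the transition state of the exo meta path, 2.16 Å, is shorter than C9-C8, 2.38 Å, and C9-C8 at the transition state of the endo meta path, 2.39 Å, is longer than C1-C6, 2.15 Å.

Last come the products of the four paths. In rising order of the reaction energy in electronic energy between the separate, relaxed molecules of the two sides at ωB97M-V/def2-TZVP//B3LYP-D3(BJ)/def2-SVP in the gas phase: the exo para path, -50.1 kcal/mol, and the endo meta path, -50.0 kcal/mol, and the endo para path, -50.0 kcal/mol, and the exo meta path, -50.0 kcal/mol, about the same. The small gap between the exo para and endo para products can only come from the conformers computed.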